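Notes for later. What the forecaster could see: the two structures, the bonds that change, the level and the medium. What it could not see: a single number from the calculation. I start from the same place. The step as drawn is `Cc1ccc(/[CH:3]=[CH:6]/[CH2:7][B:2]2OCCO2)cc1>>Cc1ccc([C@H:3]([CH:6]=[CH2:7])[B:2]2OCCO2)cc1`. The step drawn here, read from left to right, is a 1,3-borotropic shift of an allylboron compound.

Reading the drawing first. B2 sits in a five-membered ring with two oxygens and two carbons, and in the reactant it is bonded to C7, the methylene end of a three-carbon chain. C3 is the other end of that chain. It carries the aryl ring, with its methyl group in the para position, and it is joined to C6 by a double bond. In the product B2 stands on C3, and C6 and C7 make up a terminal vinyl group. So B2-C3 forms and B2-C7 breaks. The drawn double bond moves as well: C6-C3 drops to a single bond and C7-C6 rises to a double bond. One boron atom travels from one end of the chain to the other, and nothing leaves or joins the molecule.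

From these structures the forecaster pictured a concerted shift with B2 bridging C3 and C7. It reasoned that the ring oxygens would feed lone-pair density into the empty orbital on boron. That should leave boron a weak acceptor toward the allyl pi system. The forecaster expected that much of the B2-C7 bond would have to break before boron could gain enough acceptor character. It concluded that the barrier would be paid for by that loss of bonding. The forecaster thought the aryl ring would give up its conjugation with the C6-C3 double bond in the product. It concluded that the reactant should be the lower end and that the transition state should be late. The forecaster expected both boron-carbon distances at the transition state to be long because the electron density would be spread over the whole allyl fragment.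

Energies come in here. Barriers are counted from the reactant at its lowest located minimum; unless something else is named they are given in enthalpy, in the gas phase, at ωB97M-V/def2-TZVP//B3LYP-D3(BJ)/def2-SVP. For the overall change the calculation finds a 4.3 kcal/mol reaction energy in enthalpy between the separate, relaxed molecules of the two sides at ωB97M-V/def2-TZVP//B3LYP-D3(BJ)/def2-SVP in the gas phase. Getting across the saddle point costs a barrier of 38.7 kcal/mol in enthalpy above the reactant at its lowest located minimum at ωB97M-V/def2-TZVP//B3LYP-D3(BJ)/def2-SVP in the gas phase. The blind forecast of 34.0 kcal/mol for the barrier in enthalpy above the reactant at its lowest located minimum at ωB97M-V/def2-TZVP//B3LYP-D3(BJ)/def2-SVP in the gas phase was 4.7 kcal/mol too low.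

Next, the geometry, one bond at a time. The forming bond runs to a B2-C3 distance of 1.58 Å at the product end of the path, and the optimised saddle point has a B2-C3 distance of 1.83 Å at the transition state. The forecast of 2.17 Å for B2-C3 was 0.34 Å too long. The breaking bond starts from a B2-C7 distance of 1.57 Å at the reactant end of the path, and the optimised saddle point has a B2-C7 distance of 1.92 Å at the transition state. The forecast of 2.24 Å for B2-C7 was 0.32 Å too long.

Bond orders are the other measure of that structure, and charges go with them. Charges are IAO charges and bond orders are Wiberg bond orders in the IAO basis, at B3LYP-D3(BJ)/def2-SVP. The two boron-carbon bonds come out as B2-C3 with a bond order of 0.50 at the transition state and B2-C7 with a bond order of 0.44. Along the chain the calculation has C7-C6 with a bond order of 1.32 and C6-C3 with a bond order of 1.19. Boron carries 0.50 e on B2 at the reactant end of the path and 0.50 e on B2 at the transition state. At the methylene end there is -0.40 e on C7 at the reactant end of the path against -0.34 e on C7 at the transition state. At the aryl end there is -0.15 e on C3 at the reactant end of the path against -0.22 e on C3 at the transition state.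

How far along is the step at the saddle point? B2-C3 has made 53% of its change in bond order, and B2-C7 has made 55% of its change in bond order. The two forming and breaking bonds have made 54% of their change in bond order on average. Across the two bonds the calculation has a synchronicity of 0.98 at the transition state. The path has a single stage. The blind forecast that the transition state would be late does not hold: the saddle point is central.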